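Bonds to account for, read off `C/[N+:4]([CH2-:8])=[CH:3]\C#N.CO[CH:2]=[CH2:1]>>CO[C@@H:2]1[CH2:8][N:4](C)[C@@H:3](C#N)[CH2:1]1`: C3-C1 forms and C8-C2 forms, two new carbon-carbon bonds, and no bond breaks, while C1-C2 and C3-N4 each drop to a single bond. As drawn, from left to right, this step is a 1,3-dipolar cycloaddition of an azomethine ylide to an alkene.

Now the partners, atom by atom, starting with the ylide `[CH2-:8]/[N+:4](C)=[CH:3]/C#N`. N4 stands between the two carbon ends, C8 and C3; it has the formal plus charge and carries a methyl group. C8 is a plain methylene end with the formal minus charge and nothing on it but its two hydrogens. C3 is double-bonded to N4 and carries one hydrogen and the cyano group, so the cyano carbon is a direct neighbour of a reacting atom.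

The alkene `[CH2:1]=[CH:2]OC` has two reacting carbons. C1 is a methylene end with two hydrogens. C2 carries one hydrogen and a methoxy group, attached through its oxygen. Each partner thus has one substituted end and one plain methylene end.

Pairing as drawn: C3, with the cyano group, bonds to the plain C1, and the plain C8 bonds to C2, with the methoxy group. Each new bond therefore joins a substituted carbon to a methylene carbon.

The product is `CO[C@H:2]1[CH2:1][C@H:3](C#N)[N:4](C)[CH2:8]1`. Walk round its five-membered ring: N4, C3, C1, C2, C8, and back to N4. N4 is now a neutral ring amine that keeps its methyl group, and the formal charges of the ylide are gone. The cyano group stays on C3 and the methoxy group on C2, with C1 as the ring methylene between them. C8 is the other ring methylene, between C2 and N4. C2 and C3 each hold four different groups, so the product has two stereocentres, both drawn with a defined configuration.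

The transition state for this path has the exo shape, and everything below belongs to that path. Question for these notes: with C3-C1 and C8-C2 both to be made, how far have they come at the saddle point, and where does this step stand among its like?

At B3LYP-D3(BJ)/def2-SVP in the gas phase: electronic energies, counted from the complex of the two partners; a bond's progress is the share made of its change in Wiberg bond order between the path's two ends. 7.0 kcal/mol up to the saddle point, -44.7 kcal/mol from end to end of the path. The saddle point has C3-C1 at 2.35 Å (bond order 0.29) and C8-C2 at 2.37 Å (bond order 0.30). There the two forming bonds have come 30% of their way on the mean; in its class, 258 steps computed alike, the median is 27% and eight of ten lie between 20% and 30%: this step lies at the upper edge of that span, within a point of its end. These steps split at their median reaction energy, -43.0 kcal/mol: the more downhill half has its saddle points at a median of 26%, the other half at 27%: within a point of each other: in this class the two halves do not part; this step is of the more downhill half. From class to class: of the 87 classes computed alike, the third whose median reaction energies are the most downhill (-107.9 kcal/mol to -31.5 kcal/mol) has its classes' saddle points at a median of 27%, the middle third 39%, the third at the uphill end (-9.5 kcal/mol to +39.7 kcal/mol) 51%; this step's class, at -43.0 kcal/mol, is of the first third; for related steps textbooks know this direction, the more downhill the earlier the saddle point, as the Hammond postulate. On a next step of this step's class allow for 7 points to either side of the class's median: eight of ten or more of its steps lie within that. For steps of this kind the more reliable ωB97M-V/def2-TZVP puts the reaction energy about 9 kcal/mol lower than B3LYP-D3(BJ)/def2-SVP does, which would make it about -54 kcal/mol for this step. At ωB97M-V/def2-TZVP the median reaction energy for this step's class would be about -52 kcal/mol in place of -43.0 kcal/mol.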